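Before anything else, you look at what sits on the reacting atoms in this drawing: `COC(=O)[C:6]#[N+:7][N-:1]C.C[C:5]#[CH:8]>>COC(=O)[c:6]1[n:7][n:1](C)[cH:8][c:5]1C`. The step drawn here, read from left to right, is a 1,3-dipolar cycloaddition of a nitrile imine to an alkyne. What does the left side hold? The first molecule, `C[N-:1][N+:7]#[C:6]C(=O)OC`, is the nitrile imine: C6 carries a methyl ester group and is triple-bonded to N7, N7 carries the formal plus charge, and N1 beside it carries the formal minus charge and a methyl group. The second, `[CH:8]#[C:5]C`, is propyne: C5 carries a methyl group, C8 carries one hydrogen, and the two share a triple bond. And the right side? `COC(=O)[c:6]1[n:7][n:1](C)[cH:8][c:5]1C` is a neutral pyrazole, a ring of five atoms in the order C6, N7, N1, C8, C5. Which bonds are new? C6-C5 forms between the ester-bearing carbon and the methyl-bearing alkyne carbon. N1-C8 forms between the methylated nitrogen and the hydrogen-bearing alkyne carbon. Which bonds are gone? None breaks outright. Draw the ring with localised double bonds and you find C6-N7 as a double bond and C5-C8 as a double bond, where each was triple on the left. The ester group and the methyl group on C5 stand on neighbouring ring carbons. Each reaction energy is taken between the separate, relaxed molecules of the two sides; electronic energies in the gas phase are used throughout; both levels are run on one set of geometries, from B3LYP-D3(BJ)/def2-SVP. From B3LYP-D3(BJ)/def2-SVP to B3LYP-D3(BJ)/def2-TZVP this step's reaction energy goes from -112.6 kcal/mol to -103.6 kcal/mol, a shift of +9.0 kcal/mol. Over 384 counted steps of this class, the shift has its median at +8.7 kcal/mol; +7.9 kcal/mol to +10.2 kcal/mol holds eight of ten; this step, one of those counted, lies inside that span. With a further step of this class in hand, add 8.7 kcal/mol to its reaction energy at B3LYP-D3(BJ)/def2-SVP to estimate the one at B3LYP-D3(BJ)/def2-TZVP, allowing 1.5 kcal/mol, that span's farthest reach from its median; that margin is on the change of level alone. On this step: -112.6 kcal/mol plus 8.7 kcal/mol gives -103.9 kcal/mol, against -103.6 kcal/mol at B3LYP-D3(BJ)/def2-TZVP, a gap of 0.3 kcal/mol, inside the margin.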